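What does this step do to its atoms, and how large is its barrier in each of two kinds of calculation? Start from the drawing: `[H]/N=[CH:3]\[O:7][C:1](C)(O)[C:9]#N>>C[C:1](O)=[O:7].[H]/N=[CH:3]\[C:9]#N`. In the reactant, C1 carries a methyl group, a hydroxyl group and a cyano group whose carbon is C9, and its fourth neighbour is O7. Across O7 lies C3, the carbon of an imine group, with one hydrogen of its own and a hydrogen on the imine nitrogen. In this step a carbon-carbon bond forms, a carbon-carbon bond breaks, a carbon-oxygen bond breaks and a carbon-oxygen single bond becomes a double bond; the steps of its class, steps that start from one molecule, taken from two public data sets and computed anew, all share this pattern of bonds between the same elements. For the class it counts which bonds change and which of them share an atom, nothing else in the molecule; no member has more than 10 non-hydrogen atoms. Here the two bonds that break are C1-C9 and O7-C3, so C1 gives up its cyano group and C3 gives up its oxygen. C3-C9 forms in the same step, and C1-O7 rises to a double bond. At the saddle point the reacting atoms C1, O7, C3 and C9 form a ring of four atoms. One molecule goes in and two come out. C1 now bears O7 as a carbonyl oxygen, and the methyl and hydroxyl groups on that carbon complete acetic acid. C3 now bears the cyano group on the imine carbon, in an open-chain molecule with a nitrogen at each end. Both barriers are electronic energies in the gas phase, counted from the minimum at the reactant end of the path, on geometries from B3LYP-D3(BJ)/def2-SVP. From B3LYP/def2-SVP to B3LYP-D3(BJ)/def2-SVP this step's barrier goes from 62.4 kcal/mol to 61.5 kcal/mol: by -0.9 kcal/mol. Eight of ten of the 107 steps of its class computed alike show a move between -2.2 kcal/mol and -0.3 kcal/mol, with a median of -1.2 kcal/mol: this step lies inside that span. For a next step computed alike expect the barrier at B3LYP-D3(BJ)/def2-SVP within 1.0 kcal/mol of its barrier at B3LYP/def2-SVP plus the class's median: it held in eight of ten or more of these steps. Taken as it is, this step's barrier at B3LYP/def2-SVP misses the one at B3LYP-D3(BJ)/def2-SVP by 0.9 kcal/mol; adding the median gives 61.2 kcal/mol and leaves 0.3 kcal/mol: within the allowance. This step is itself among the 107 steps counted.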